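As drawn, `C[Si-:6](C)[S@H+:3]CCc1ccc(Br)cc1>>C[SiH:6](C)[S:3]CCc1ccc(Br)cc1` puts two methyl groups and a formal negative charge on Si6. Next to it stands S3, with a formal positive charge, the hydrogen H3 and a two-carbon chain that ends in a benzene ring with bromine para to the chain. On the right of the arrow, both formal charges are gone and the former H3 stands on Si6: Si6-H3 forms and S3-H3 breaks in the same step.

The step drawn here, read from left to right, is a shift of a hydrogen from sulfur to silicon in the Lewis adduct of a silylene with a single thiol molecule, the second half of the insertion into the S-H bond, computed in the gas phase.

At which level was the path located? The saddle point and the minima on both sides were optimised at B3LYP-D3(BJ)/def2-SVP, and each other level named below is a single point on those geometries. Two questions stay open. What barrier and what reaction energy belong to each level? And how far does each barrier stand from the value at the geometry's own level?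

The barrier comes first, and one convention goes ahead of any number: unless something else is named, an energy here is an electronic energy at B3LYP-D3(BJ)/def2-SVP in the gas phase and a barrier is counted from the reactant at its lowest located minimum. In the calculation, the hydrogen passing from S3 to Si6 meets a barrier that comes to 9.2 kcal/mol in electronic energy above the reactant at its lowest located minimum at B3LYP-D3(BJ)/def2-SVP in the gas phase. The first single point yields a barrier that comes to 9.5 kcal/mol in electronic energy above the reactant at its lowest located minimum at B3LYP/6-31G(d)//B3LYP-D3(BJ)/def2-SVP in the gas phase. A second, on the same basis set, gives a barrier that comes to 10.4 kcal/mol in electronic energy above the reactant at its lowest located minimum at B3LYP-D3(BJ)/6-31G(d)//B3LYP-D3(BJ)/def2-SVP in the gas phase. A third, still on that basis set, brings a barrier that comes to 13.2 kcal/mol in electronic energy above the reactant at its lowest located minimum at M06-2X/6-31G(d)//B3LYP-D3(BJ)/def2-SVP in the gas phase. The fourth returns to the basis set of the geometry and has a barrier that comes to 8.9 kcal/mol in electronic energy above the reactant at its lowest located minimum at PBE0-D3(BJ)/def2-SVP//B3LYP-D3(BJ)/def2-SVP in the gas phase. The fifth, with a basis set of its own, returns a barrier that comes to 13.7 kcal/mol in electronic energy above the reactant at its lowest located minimum at ωB97M-V/def2-TZVP//B3LYP-D3(BJ)/def2-SVP in the gas phase.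

What reaction energy belongs to the passage from the adduct to the product? The geometry's own level assigns a reaction energy of -54.1 kcal/mol in electronic energy between the reactant and the product, each at its lowest located minimum at B3LYP-D3(BJ)/def2-SVP in the gas phase. The first single point has a reaction energy of -56.8 kcal/mol in electronic energy between the reactant and the product, each at its lowest located minimum at B3LYP/6-31G(d)//B3LYP-D3(BJ)/def2-SVP in the gas phase. The second gives a reaction energy of -55.9 kcal/mol in electronic energy between the reactant and the product, each at its lowest located minimum at B3LYP-D3(BJ)/6-31G(d)//B3LYP-D3(BJ)/def2-SVP in the gas phase. The third brings a reaction energy of -57.4 kcal/mol in electronic energy between the reactant and the product, each at its lowest located minimum at M06-2X/6-31G(d)//B3LYP-D3(BJ)/def2-SVP in the gas phase. The fourth yields a reaction energy of -55.9 kcal/mol in electronic energy between the reactant and the product, each at its lowest located minimum at PBE0-D3(BJ)/def2-SVP//B3LYP-D3(BJ)/def2-SVP in the gas phase. The fifth returns a reaction energy of -56.3 kcal/mol in electronic energy between the reactant and the product, each at its lowest located minimum at ωB97M-V/def2-TZVP//B3LYP-D3(BJ)/def2-SVP in the gas phase.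

How far, then, does each single point stand from the geometry's own level for this one saddle point? Taking the first, from B3LYP-D3(BJ)/def2-SVP to B3LYP/6-31G(d)//B3LYP-D3(BJ)/def2-SVP the barrier, counted from the reactant at its lowest located minimum, moves by 0.3 kcal/mol: the two values count as about the same; both barriers are in electronic energy in the gas phase. For the second, from B3LYP-D3(BJ)/def2-SVP to B3LYP-D3(BJ)/6-31G(d)//B3LYP-D3(BJ)/def2-SVP the barrier, counted from the reactant at its lowest located minimum, rises by 1.2 kcal/mol; both barriers are in electronic energy in the gas phase. For the third, from B3LYP-D3(BJ)/def2-SVP to M06-2X/6-31G(d)//B3LYP-D3(BJ)/def2-SVP the barrier, counted from the reactant at its lowest located minimum, rises by 4.0 kcal/mol; both barriers are in electronic energy in the gas phase. Turning to the fourth, from B3LYP-D3(BJ)/def2-SVP to PBE0-D3(BJ)/def2-SVP//B3LYP-D3(BJ)/def2-SVP the barrier, counted from the reactant at its lowest located minimum, moves by 0.3 kcal/mol: the two values count as about the same; both barriers are in electronic energy in the gas phase. For the fifth, from B3LYP-D3(BJ)/def2-SVP to ωB97M-V/def2-TZVP//B3LYP-D3(BJ)/def2-SVP the barrier, counted from the reactant at its lowest located minimum, rises by 4.5 kcal/mol; both barriers are in electronic energy in the gas phase.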